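How can one saddle point carry several barriers, and which of them do I quote?

In `O=[C:2]=[C:7](F)F.COc1ccccc1C[C:8]#[CH:9]>>COc1ccccc1C[C:8]1=[CH:9][C:2](=O)[C:7]1(F)F` two bonds have to be made, C7-C8 and C2-C9, and no bond breaks outright. C7-C2 drops to a single bond. C9-C8, a triple bond in the alkyne, is the double bond of the ring in the product. C7 bears the two fluorines, C2 the oxygen, C8 the methylene link to the methoxyphenyl ring, and C9 its hydrogen. The product has a four-membered ring. As drawn, from left to right, this step is a [2+2] cycloaddition of a ketene with an alkyne to a cyclobutenone.

The new bonds C7-C8 and C2-C9 join the two molecules into one. How high does the saddle point stand above the two molecules apart? And does that height change when the kind of energy changes? Each value you have seen is correct for one and the same saddle point. Quote any of them, as long as you name its kind of energy beside it.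

Here the level is ωB97M-V/def2-TZVP//B3LYP-D3(BJ)/def2-SVP in the gas phase, energies are told in electronic energy and a barrier is measured from the separated molecules, save where something else is named. Begin with the bare electronic energy, where the step has a 3.2 kcal/mol barrier at ωB97M-V/def2-TZVP//B3LYP-D3(BJ)/def2-SVP in the gas phase, in electronic energy, above the separated molecules. Now bring in zero-point energy, and the step shows a 3.8 kcal/mol barrier at ωB97M-V/def2-TZVP//B3LYP-D3(BJ)/def2-SVP in the gas phase, in electronic energy with zero-point energy, above the separated molecules. The enthalpy of activation is the heat content of the saddle point minus that of the starting molecules, with vibrational and thermal energy counted in. On that count the step has a 3.4 kcal/mol barrier at ωB97M-V/def2-TZVP//B3LYP-D3(BJ)/def2-SVP in the gas phase, in enthalpy, above the separated molecules. Free energy is the next kind: with harmonic modes, the calculation gives a 16.3 kcal/mol barrier at ωB97M-V/def2-TZVP//B3LYP-D3(BJ)/def2-SVP in the gas phase, in free energy (harmonic, 1 atm), above the separated molecules. The low modes come next; treated after Grimme, they give a 17.3 kcal/mol barrier at ωB97M-V/def2-TZVP//B3LYP-D3(BJ)/def2-SVP in the gas phase, in free energy (low modes after Grimme, 1 atm), above the separated molecules. The standard state is the last thing to vary. With the new standard state, the harmonic treatment gives a 14.4 kcal/mol barrier at ωB97M-V/def2-TZVP//B3LYP-D3(BJ)/def2-SVP in the gas phase, in free energy (harmonic, 1 M), above the separated molecules. The Grimme treatment there gives a 15.4 kcal/mol barrier at ωB97M-V/def2-TZVP//B3LYP-D3(BJ)/def2-SVP in the gas phase, in free energy (low modes after Grimme, 1 M), above the separated molecules.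

Where does the step lead from there? The step shows a -66.8 kcal/mol reaction energy at B3LYP-D3(BJ)/def2-SVP in the gas phase, in electronic energy, between the minima at the two ends of the path. It has a -68.7 kcal/mol reaction energy at ωB97M-V/def2-TZVP//B3LYP-D3(BJ)/def2-SVP in the gas phase, in electronic energy, between the minima at the two ends of the path.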